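What changes in the step `C[CH2:3][O:4]/[N:8]=[CH:6]\O>>C[CH2:3]/[N+:8]([O-:4])=[CH:6]/O`, and what can be said of its barrier? Read off the drawing, C3 is a methylene carbon that bears a methyl group and two hydrogens, and its remaining bond runs to O4: the reacting carbon belongs to an ethyl group on oxygen. O4 has two neighbours, C3 and N8. N8 also has two neighbours, O4 and C6, and its bond to C6 is drawn double. C6 bears a hydroxyl group and one hydrogen. The reactant `C[CH2:3][O:4]/[N:8]=[CH:6]\O` is an open chain, neutral, with no formal charges and no ring. The steps classed with this one are steps that start from one molecule, taken from two public data sets and computed anew; they share one pattern of bonds with it: a carbon-nitrogen bond forms and a carbon-oxygen bond breaks. Membership goes by the changing bonds and by which of them share an atom, not by what else the molecule bears; the largest member has 10 non-hydrogen atoms. The step is a shift of the ethyl group between two neighbouring atoms, from O4 to N8. C3-O4 breaks and C3-N8 forms, in the same step. The product `C[CH2:3]/[N+:8]([O-:4])=[CH:6]/O` has the new C3-N8 bond, with the ethyl group on N8. N8 now bears C3, O4 and C6 and a formal positive charge, and O4, bonded to N8 alone, bears a formal negative charge. Barriers from the minimum at the reactant end of the path, in electronic energy, in the gas phase, on geometries optimised at B3LYP-D3(BJ)/def2-SVP. -2.5 kcal/mol: by so much this step's barrier moves from M06-2X/def2-TZVP, 80.4 kcal/mol, to ωB97M-V/def2-TZVP, 77.9 kcal/mol. Its class, 120 steps computed alike, has a median of -2.3 kcal/mol for that change, with eight of ten from -3.1 kcal/mol to -0.2 kcal/mol: this step lies inside that span. For a next step of this class computed alike, add the class's median to its barrier at M06-2X/def2-TZVP and allow 2.1 kcal/mol either way for the barrier at ωB97M-V/def2-TZVP: of the steps counted, eight of ten or more bear that out. Taken as it is, this step's barrier at M06-2X/def2-TZVP misses the one at ωB97M-V/def2-TZVP by 2.5 kcal/mol; with the median added it reads 78.1 kcal/mol and misses by 0.2 kcal/mol: within the allowance. This step is itself among the 120 steps counted.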